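A: On the left of `COc1ccc(-c2ccc[c:4]([N:2]=[N+:9]=[N-:6])[n:7]2)cc1>>COc1ccc(-c2ccc[c:4]3[n:2][n:9][n:6][n:7]23)cc1`, an azide group sits on C4 of a pyridine ring, and the ring nitrogen N7 stands right next to C4.

B: What is on the other side of N7?

A: A ring carbon that carries a phenyl ring, and that phenyl ring bears a methoxy group para to the pyridine. This aryl group has no labels and is the same on both sides of the arrow.

B: Walk me along the azide.

A: N2 is bonded to C4, N9 is the central nitrogen with a formal plus charge, and N6 is the terminal nitrogen with a formal minus charge.

B: And the right-hand structure, which atoms are joined there that are apart on the left?

A: N6 and N7. N7-N6 forms, so a ring closes through C4, N2, N9 and N6.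

B: What size of ring?

A: The product as drawn has a five-membered ring of one carbon and four nitrogens, fused to the six-membered pyridine ring.

B: Does any bond break?

A: None does: the azide chain stays bonded to C4, and the one new bond ties its terminal nitrogen to the ring nitrogen.

B: What becomes of the formal charges?

A: They are gone: the product as drawn is neutral at every atom, and it has the same atoms as the reactant, so the two are isomers.

B: Then the whole change is an azide closing onto the ring nitrogen next to it. What does that closure cost?

A: Energies are electronic, at B3LYP-D3(BJ)/def2-SVP; the barrier is counted from the minimum at the reactant end of the path; each number in a solvent rests on single points at the gas-phase geometries and is set against the gas phase; 0.5 kcal/mol or less counts as about the same. The calculation gives this ring closure a barrier of 20.3 kcal/mol in the gas phase.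

B: Acetonitrile lowers the barrier by 1.2 kcal/mol in the conductor-like model and lowers it by 1.9 kcal/mol in SMD.

A: Toluene lowers the barrier by 0.6 kcal/mol in the conductor-like model and lowers it by 1.2 kcal/mol in SMD.

B: Of the two solvents in the conductor-like model, acetonitrile gives the lower barrier, by 0.6 kcal/mol.

A: Charges are IAO charges. The labelled atoms are the ring carbon C4, the ring nitrogen N7 and the azide nitrogens N2, N9 and N6: N7-N6 forms, the bond order of C4-N2 goes up and that of N9-N6 goes down. Signs aside, the labelled atoms bear 0.37 e less charge at the transition state than at the reactant end of the path. Of every 100 steps computed alike whose labelled atoms bear over 0.10 e less charge, signs aside, at the transition state, acetonitrile in the conductor-like model lowers the barrier in 31, leaves it about the same in 36 and raises it in 33: this step is one of the 31 with the lower barrier; in SMD acetonitrile lowers this step's barrier.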